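A trimethylsilyl group sits on a methylene carbon, and that methylene carbon sits next to the carbonyl carbon of a methyl ester: `CO[C:2](=[O:9])[CH2:1][Si:8](C)(C)C>>CO[C:2]([O:9][Si:8](C)(C)C)=[CH2:1]`. As drawn, from left to right, this step is a 1,3-shift of a silyl group from carbon to oxygen.

The reactant, `CO[C:2](=[O:9])[CH2:1][Si:8](C)(C)C`, is methyl trimethylsilylacetate. Four atoms take part, and they lie along one chain: Si8 on C1, C1 on C2, C2 on O9. Si8 carries three methyl groups beside its bond to C1, and all three stay on it. C1 carries two hydrogens, and it keeps them. C2 is the carbonyl carbon: it holds O9 by a double bond, and its third partner beside C1 and O9 is the oxygen of a methoxy group. That methoxy group stays in place on C2 and takes no part in the bond changes. O9 is the carbonyl oxygen, and in the reactant it is bonded to C2 alone.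

The silicon atom is the one that changes partner. Si8-C1 breaks and Si8-O9 forms. Along the chain between them, C2-O9 drops to a single bond and C1-C2 rises to a double bond.

The product, `[CH2:1]=[C:2](OC)[O:9][Si:8](C)(C)C`, is a silyl ketene acetal: C1 is now a terminal methylene carbon, C2 bears two oxygens by single bonds, the methoxy oxygen and O9, and O9 bears the trimethylsilyl group.

On geometries from B3LYP-D3(BJ)/def2-SVP throughout: electronic energies in the gas phase, with barriers from the reactant at its lowest located minimum. From B3LYP-D3(BJ)/def2-SVP to ωB97M-V/def2-TZVP this step's barrier goes from 40.7 kcal/mol to 37.0 kcal/mol: by -3.7 kcal/mol. The 83 steps of its class computed alike show -3.5 kcal/mol in the median for that change, eight of ten between -4.1 kcal/mol and -2.8 kcal/mol: this step lies inside that span. Add the class's median to a barrier at B3LYP-D3(BJ)/def2-SVP: in eight of ten or more of these steps the sum lay within 0.7 kcal/mol of the barrier at ωB97M-V/def2-TZVP; on a next step of the class allow for as much. On this step itself 40.7 kcal/mol with the median added gives 37.2 kcal/mol, 0.2 kcal/mol from the 37.0 kcal/mol at ωB97M-V/def2-TZVP: within that allowance; with nothing added the two barriers lie 3.7 kcal/mol apart; this step is itself among the 83 steps counted.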